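On seeing `C/[N:7]=[CH:1]/[C:6](C#N)=[C:8](/C)[CH3:9]>>C[NH:7]/[CH:1]=[C:6](/C#N)[C:8](C)=[CH2:9]`, the forecaster thought of a single hydrogen moving within one molecule. As drawn, from left to right, this step is a [1,5] sigmatropic shift of hydrogen from a methyl group, cis to the imine carbon and facing the lone pair of nitrogen, to the nitrogen of a 1-azadiene, giving a dienamine. Let us read the drawing together, atom by atom. H9 is bonded to the methyl carbon C9, and C9 is bonded to C8. C8 carries a second methyl group and is double-bonded to C6. C6 bears the cyano group and is joined to C1, and C1 is double-bonded to N7, which carries its own methyl group. So the H9-C9 bond breaks and the H9-N7 bond forms in the same step. On the right-hand side of the board C9-C8 and C6-C1 are drawn double, C8-C6 and C1-N7 are drawn single, and N7 now holds the former H9.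

What can we say with only this drawing in front of us? The forecaster reasoned that the amine nitrogen of the product would push electron density through the diene toward the cyano group. It argued that this conjugation should lower the barrier somewhat. The forecaster reasoned that breaking a methyl carbon-hydrogen bond and losing conjugation during the shift should keep the barrier from falling away. The forecaster judged nitrogen to be the better acceptor of hydrogen here. It expected the forming bond to be the shorter of the two at the transition state. It assumed that this gap would come mostly from the shorter natural nitrogen-hydrogen bond. It pictured the hydrogen shared nearly evenly between carbon and nitrogen. It concluded that the transition state would be central.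

Now we open the calculation. Energies are given in free energy (harmonic, 1 atm) at ωB97X-D/def2-SVP//B3LYP-D3(BJ)/def2-SVP in the gas phase, unless something else is named, and a barrier is counted from the minimum at the reactant end of the path. The saddle point carries a single imaginary frequency of 1780i cm-1, and the path runs in one stage. How high is the climb? The calculation gives a barrier in free energy (harmonic, 1 atm) above the minimum at the reactant end of the path at ωB97X-D/def2-SVP//B3LYP-D3(BJ)/def2-SVP in the gas phase that comes to 22.3 kcal/mol. The blind forecast of 30.0 kcal/mol for the barrier in free energy (harmonic, 1 atm) above the minimum at the reactant end of the path at ωB97X-D/def2-SVP//B3LYP-D3(BJ)/def2-SVP in the gas phase lies 7.7 kcal/mol over the calculated value. For the step as a whole we have a reaction energy in free energy (harmonic, 1 atm) between the minima at the two ends of the path at ωB97X-D/def2-SVP//B3LYP-D3(BJ)/def2-SVP in the gas phase that comes to 0.9 kcal/mol.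

Let us turn to the two bonds to the moving hydrogen. Take the bond that breaks, with H9-C9 at 1.10 Å at the reactant end of the path. Stretched, this bond shows H9-C9 at 1.39 Å at the transition state. The forecast of 1.40 Å for H9-C9 is 0.01 Å longer than the calculated value and counts as a hit. On the nitrogen side the finished bond has H9-N7 at 1.02 Å at the product end of the path. The same bond, still stretched, shows H9-N7 at 1.33 Å at the transition state, and the forecast of 1.30 Å for H9-N7 is 0.03 Å shorter than the calculated value and counts as a hit.

We want bond orders and charges as well. The charges are IAO charges and the bond orders are of Wiberg's kind, in the IAO basis, at B3LYP-D3(BJ)/def2-SVP. The bonds to the moving hydrogen carry an H9-N7 bond order of 0.44 at the transition state and an H9-C9 bond order of 0.44. Along the backbone we read a C9-C8 bond order of 1.35 and a C6-C1 bond order of 1.25. Beside these stand a C8-C6 bond order of 1.35 and a C1-N7 bond order of 1.60. For the moving hydrogen we find H9 with a charge of 0.16 e at the reactant end of the path and then H9 with a charge of 0.22 e at the transition state. The carbon it leaves has C9 with a charge of -0.39 e at the reactant end of the path and then C9 with a charge of -0.46 e at the transition state. The nitrogen it reaches has N7 with a charge of -0.27 e at the reactant end of the path and then N7 with a charge of -0.25 e at the transition state.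

Now the look of the saddle point itself. H9-N7 stands at 49% of its change in bond order, and H9-C9 stands at 53% of its change in bond order. The two forming and breaking bonds have made 51% of their change in bond order on average. The blind forecast that the transition state would be central holds: the saddle point is central.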